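How high is the barrier for swinging one ring system of this molecule past the other? Here is the drawing: `CC(=O)c1cc[c:10]([O:2]C)[c:6](-[n:3]2[c:1]3c(n[cH:7]2)c(Cl)nc[n:9]3)[cH:8]1`. A neural network potential named OrbMol v2 provided both energies and geometries. Reading it, a benzene ring carries an acetyl group and a methoxy group, and the acetyl group sits across the ring from the methoxy group. A chloropurine hangs from that ring through its nitrogen N3, which is bonded to C6. No bond forms or breaks: this is a turn around the bond that joins two aromatic rings, by way of the flat form. Around N3-C6, C1 belongs to a fused ring, C7 bears a hydrogen, C10 bears a methoxy group and C8 bears a hydrogen. The atoms to watch are H7 on C7, H8 on C8, O2 of the methoxy group, and N9, which is bonded to C1. The acetyl group and the chlorine sit out at the far ends of the molecule, away from the action.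

The drawing leaves plenty open. How far must the rings travel to reach the saddle point? Which atoms meet on each edge, and how tight do those contacts get? Does the bond N3-C6 stretch on the way through, and does the angle at N3 open up? Does the turn end at the energy where it began? The potential approximates ωB97M-V in def2-TZVPD.

Now the shape at the three points. In the flat form C1 lines up with C8, and C7 with C10. The twist of one ring against the other goes from about 50° before the turn to 0° in the transition structure and to about 50° after the turn. The torsion C1-N3-C6-C10 measures 180° at the saddle point. Next come the edges. On the edge where C1 faces C8, the closest contact at the transition state is N9···H8 at 2.09 Å. On the edge where C7 faces C10, the closest contact at the saddle point is H7···O2 at 2.04 Å. Last, the hinge itself. N3-C6 runs from 1.42 Å before the turn to 1.43 Å at the saddle point and to 1.42 Å after the turn. The angle C7-N3-C6 is 128° at all three points.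

Time for the energies. Counting starts at the starting minimum, in gas-phase electronic energy. The turn passes through a saddle point 3.7 kcal/mol above the start. The barrier is that of a single starting conformer. The end lies at 0.0 kcal/mol against the start, which counts as level. A second flat form, C1 beside C10, was left out.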